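`[BH3-:9][NH3+:6].C1COC(C[CH:2]=[O:7])O1`

The bonds to be made and broken, H6-O7 and H9-C2 on the one hand and H6-N6 and B9-H9 on the other, can be read from the labelled reaction `[BH3-:9][NH3+:6].C1COC(C[CH:2]=[O:7])O1>>[BH2:9][NH2:6].C1COC(C[CH2:2][OH:7])O1`. As drawn, from left to right, this step is a transfer of two hydrogens from an amine borane to a carbonyl group. On the left stands the amine borane `[BH3-:9][NH3+:6]`, drawn with a formal negative charge on B9 and a formal positive charge on N6. Its partner `[O:7]=[CH:2]CC1OCCO1` is an aldehyde, with C2 and O7 as the atoms of its carbonyl group. One methylene group links that carbonyl group to a cyclic acetal, a five-membered ring holding two oxygen atoms. On the right stand the aminoborane `[BH2:9][NH2:6]`, drawn with no formal charges, and the primary alcohol `[OH:7][CH2:2]CC1OCCO1`. B9-H9 breaks and H9-C2 forms, making C2 a carbon with two hydrogens. H6-N6 breaks and H6-O7 forms, making O7 the oxygen of a hydroxyl group. C2-O7 drops to a single bond. As drawn, B9 and N6 each have four neighbours on the left and three on the right, whereas C2 has three on the left and four on the right, and O7 has one on the left and two on the right.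

Geometries, harmonic frequencies and energies are all computed at B3LYP-D3(BJ)/def2-SVP in the gas phase; the two reaction energies told here are taken between the separate, relaxed molecules of the two sides, as the product side's energy less the reactant side's; the class is one in which two molecules become two others; 298.15 K, every species an ideal gas at 1 atm. This step's reaction energy: -25.7 kcal/mol in electronic energy, -22.8 kcal/mol in free energy; the correction is +2.9 kcal/mol. By itself the entropy term is +1.1 kcal/mol: no molecule is gained or lost, so little free motion is traded for vibration or back; zero-point energy and thermal enthalpy make up the other +1.8 kcal/mol of the correction. Over all 2,071 computed steps in which two molecules become two others, whatever their class, none larger than 23 non-hydrogen atoms, around a median of +1.9 kcal/mol, four in five of the corrections lie from +0.1 kcal/mol to +3.7 kcal/mol; for a step whose class is not counted, that gives: electronic reaction energy plus 1.9 kcal/mol, margin 1.8 kcal/mol. A step run backwards has the opposite correction, though, so that estimate holds only for steps like those counted. Set apart as this class, 296 counted steps show a median correction of +2.2 kcal/mol, with +1.1 kcal/mol to +2.9 kcal/mol for four in five; this step's own correction lies at the upper end of that range. The finer rule puts the reaction energy in free energy of a further step of the class at its electronic reaction energy plus 2.2 kcal/mol, margin 1.1 kcal/mol (how far that range reaches from its median); neither margin says how accurate a reaction energy is at this level: each measures the spread of the correction. For this step the count of molecules alone leads to -23.8 kcal/mol, the calculation to -22.8 kcal/mol: a gap of 1.0 kcal/mol, inside the count's margin of 1.8 kcal/mol. By the class's median, -25.7 kcal/mol plus 2.2 kcal/mol, the estimate for this step is -23.5 kcal/mol: a gap of 0.7 kcal/mol to the computed -22.8 kcal/mol, inside the class's margin of 1.1 kcal/mol; on this step the class's rule is the closer of the two.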